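Let us take this step apart together, starting from the drawing. The reactant is `C[C:3](C)([OH:8])[CH2:6][C:7](N)=O`. Look at C3: it carries two methyl groups, the hydroxyl oxygen O8 and the methylene carbon C6. On the other side of C6 you find C7, the carbonyl carbon of a primary amide, with its oxygen and its amino group. Thus O8 and C7 are three bonds away from each other, linked through C3 and C6.

Now look at the products, `C[C:3](C)=[CH2:6]` and `N[C:7](=O)[OH:8]`. What has to happen? The hydroxyl group leaves C3, meaning that C3-O8 breaks. The amide carbon leaves the methylene group, meaning that C6-C7 breaks. The hydroxyl oxygen ends up on the amide carbon, and the bond C7-O8 forms. What remains between the two carbon atoms, C3-C6, rises to a double bond. The whole reaction is `C[C:3](C)([OH:8])[CH2:6][C:7](N)=O>>C[C:3](C)=[CH2:6].N[C:7](=O)[OH:8]`.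

Which atoms take part? C3, C6, C7 and O8, and at the saddle point these reacting atoms form a ring of four atoms. The hydroxyl hydrogen stays on O8 throughout, as the drawn structures show.

That leaves the questions that a drawing does not answer. How high is the barrier for such an exchange? And how far does the number depend on the level at which you ask? Before any energy, you need the convention: energies are given in electronic energy at B3LYP-D3(BJ)/def2-SVP in the gas phase, unless something else is named, and a barrier is counted from the minimum at the reactant end of the path. The saddle point and the minima on both sides of it were optimised at that level, and every other level is a single point on those structures.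

Begin at the geometry's own level, where the calculation finds a barrier of 70.3 kcal/mol in electronic energy above the minimum at the reactant end of the path at B3LYP-D3(BJ)/def2-SVP in the gas phase. For the two ends of the path you get a reaction energy in electronic energy between the minima at the two ends of the path at B3LYP-D3(BJ)/def2-SVP in the gas phase that comes to 9.6 kcal/mol.

What does the dispersion term do here? With it left out, the result is a barrier of 70.6 kcal/mol in electronic energy above the minimum at the reactant end of the path at B3LYP/def2-SVP//B3LYP-D3(BJ)/def2-SVP in the gas phase. Said as a shift, at B3LYP-D3(BJ)/def2-SVP, in electronic energy, the D3(BJ) dispersion term moves the barrier, counted from the minimum at the reactant end of the path, by 0.3 kcal/mol, which counts as about the same.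

Next comes a level with another functional and another basis set. It yields a barrier of 74.4 kcal/mol in electronic energy above the minimum at the reactant end of the path at M06-2X/def2-TZVP//B3LYP-D3(BJ)/def2-SVP in the gas phase, and alongside it a reaction energy in electronic energy between the minima at the two ends of the path at M06-2X/def2-TZVP//B3LYP-D3(BJ)/def2-SVP in the gas phase that comes to 9.9 kcal/mol. Against the geometry's own level, in electronic energy in the gas phase, the change from B3LYP-D3(BJ)/def2-SVP to M06-2X/def2-TZVP//B3LYP-D3(BJ)/def2-SVP raises the barrier, counted from the minimum at the reactant end of the path, by 4.1 kcal/mol.

One level is still open. Here the computed values are a barrier of 71.8 kcal/mol in electronic energy above the minimum at the reactant end of the path at ωB97M-V/def2-TZVP//B3LYP-D3(BJ)/def2-SVP in the gas phase and a reaction energy in electronic energy between the minima at the two ends of the path at ωB97M-V/def2-TZVP//B3LYP-D3(BJ)/def2-SVP in the gas phase that comes to 10.6 kcal/mol. And the shift? In electronic energy in the gas phase, the change from B3LYP-D3(BJ)/def2-SVP to ωB97M-V/def2-TZVP//B3LYP-D3(BJ)/def2-SVP raises the barrier, counted from the minimum at the reactant end of the path, by 1.5 kcal/mol.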